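What is the barrier of the step below, and how does that number move with the kind of energy and the level of theory?

The diene `C[C:2]1=[CH:4]CC[CH:3]=[CH:8]1` carries a methyl group on C2, which stands between C4 and C8. Its ring has six members. The aldehyde `COC(=O)C[CH:1]=[O:5]` has a methylene group on the carbonyl carbon C1, and that methylene group bears the ester group. The step as drawn is `C[C:2]1=[CH:4]CC[CH:3]=[CH:8]1.COC(=O)C[CH:1]=[O:5]>>COC(=O)C[C@@H:1]1[C@H:4]2CC[C@H:3]([CH:8]=[C:2]2C)[O:5]1`. Two bonds form, C4-C1 and C3-O5. C1-O5 drops to a single bond, C4-C2 and C8-C3 drop to single bonds, and C2-C8 rises to a double bond. At the transition state the reacting atoms form a ring of six atoms, and the approach is endo. The step drawn here, read from left to right, is a hetero-Diels-Alder reaction of a diene with a heterodienophile.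

The forecaster reasoned that the ester group would make the carbonyl only somewhat more electrophilic, because it would act through induction alone. The forecaster judged that the aldehyde would pair poorly with the diene. The forecaster argued that the ring of the diene would have to become a bridged framework, and that this would add to the barrier. The forecaster reasoned that turning a carbon-oxygen pi bond and a carbon-carbon pi bond into two sigma bonds would release energy, but that the strong carbon-oxygen pi bond and the bridged product would release less than an all-carbon cycloaddition.

For the numbers, unless something else is named, barriers are counted from the separated molecules and given in electronic energy, in the gas phase, at ωB97M-V/def2-TZVP//B3LYP-D3(BJ)/def2-SVP. The calculation finds a barrier that comes to 19.7 kcal/mol above the separated molecules, in electronic energy at ωB97M-V/def2-TZVP//B3LYP-D3(BJ)/def2-SVP in the gas phase. The blind forecast of 28.0 kcal/mol for the barrier in electronic energy above the separated molecules at ωB97M-V/def2-TZVP//B3LYP-D3(BJ)/def2-SVP in the gas phase turned out 8.3 kcal/mol too high.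

The kind of energy comes next. Zero-point energy is the vibrational energy that a molecule keeps even in its lowest state. Adding this term brings a barrier that comes to 21.9 kcal/mol above the separated molecules, in electronic energy with zero-point energy at ωB97M-V/def2-TZVP//B3LYP-D3(BJ)/def2-SVP in the gas phase. The next kind brings a barrier that comes to 21.0 kcal/mol above the separated molecules, in enthalpy at ωB97M-V/def2-TZVP//B3LYP-D3(BJ)/def2-SVP in the gas phase. The same saddle point then shows a barrier that comes to 35.9 kcal/mol above the separated molecules, in free energy (harmonic, 1 atm) at ωB97M-V/def2-TZVP//B3LYP-D3(BJ)/def2-SVP in the gas phase. The treatment of the low modes gives a barrier that comes to 36.3 kcal/mol above the separated molecules, in free energy (low modes after Grimme, 1 atm) at ωB97M-V/def2-TZVP//B3LYP-D3(BJ)/def2-SVP in the gas phase. The standard state gives a barrier that comes to 34.0 kcal/mol above the separated molecules, in free energy (harmonic, 1 M) at ωB97M-V/def2-TZVP//B3LYP-D3(BJ)/def2-SVP in the gas phase. With both choices in place, the step has a barrier that comes to 34.4 kcal/mol above the separated molecules, in free energy (low modes after Grimme, 1 M) at ωB97M-V/def2-TZVP//B3LYP-D3(BJ)/def2-SVP in the gas phase.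

The geometries now stay, and only the method for the energy changes. Level after level on the same structures (the saddle point and the minima on both sides, from B3LYP-D3(BJ)/def2-SVP), the barrier in electronic energy above the separated molecules in the gas phase reads 12.8 kcal/mol at B3LYP-D3(BJ)/def2-SVP, 20.5 kcal/mol at M06-2X/def2-TZVP, 15.5 kcal/mol at PBE0-D3(BJ)/def2-TZVP and 19.7 kcal/mol at ωB97M-V/def2-TZVP. Taking the geometry's own level as the reference gives two shifts. Set against B3LYP-D3(BJ)/def2-SVP, M06-2X/def2-TZVP//B3LYP-D3(BJ)/def2-SVP raises the barrier, counted from the separated molecules, by 7.7 kcal/mol; both barriers are in electronic energy in the gas phase. Set against B3LYP-D3(BJ)/def2-SVP, PBE0-D3(BJ)/def2-TZVP//B3LYP-D3(BJ)/def2-SVP raises the barrier, counted from the separated molecules, by 2.7 kcal/mol; both barriers are in electronic energy in the gas phase.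

What remains is where the step leads. The step shows a -18.5 kcal/mol reaction energy between the minima at the two ends of the path, in electronic energy at ωB97M-V/def2-TZVP//B3LYP-D3(BJ)/def2-SVP in the gas phase. The same minima show a -15.4 kcal/mol reaction energy between the minima at the two ends of the path, in electronic energy at B3LYP-D3(BJ)/def2-SVP in the gas phase. The separate molecules show a -24.6 kcal/mol reaction energy between the separate, relaxed molecules of the two sides, in electronic energy at ωB97M-V/def2-TZVP//B3LYP-D3(BJ)/def2-SVP in the gas phase. The blind forecast of -14.0 kcal/mol for the reaction energy in electronic energy between the separate, relaxed molecules of the two sides at ωB97M-V/def2-TZVP//B3LYP-D3(BJ)/def2-SVP in the gas phase turned out 10.6 kcal/mol too high.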